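In `N#C[CH2:4][C:6](=O)[CH:3]=[N+:1]=[N-:9]` the carbonyl carbon C6 carries a cyanomethyl group through C4 on one side and the diazo carbon C3 on the other. C3 bears one hydrogen and the two nitrogen atoms N1 and N9. The products are `N#C[CH2:4][CH:3]=[C:6]=O` and `[N:1]#[N:9]`. In this step C3-N1 breaks, C4-C6 breaks and C4-C3 forms. The methylene group thus moves from the carbonyl carbon to its neighbour while the two nitrogen atoms leave as a molecule of their own.

The forecaster reasoned that conjugation of the diazo unit with the carbonyl group stabilises the reactant, so that expelling nitrogen should cost energy before the migrating group could help. It pictured C4 bridging C6 and C3 at the saddle point, where C4 would have to supply electron density to C3. The forecaster judged the cyanomethyl group a poor migrator, because the cyano group should draw density away from C4. The barrier was therefore expected at the upper end of what such nitrogen losses would require. For the reaction energy, the forecaster argued that the strong bond between the nitrogen atoms and the release of a high-energy diazo group should outweigh the lost conjugation and the cost of a reactive cumulated ketene.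

A convention is needed for what comes next: unless something else is named, an energy here is an electronic energy at ωB97M-V/def2-TZVP on geometries from B3LYP-D3(BJ)/def2-SVP in the gas phase, and a barrier is counted from the reactant at its lowest located minimum. For the climb from the diazoketone to the saddle point the calculation finds a barrier of 37.7 kcal/mol in electronic energy above the reactant at its lowest located minimum at ωB97M-V/def2-TZVP//B3LYP-D3(BJ)/def2-SVP in the gas phase. The blind forecast of 30.0 kcal/mol for the barrier in electronic energy above the reactant at its lowest located minimum at ωB97M-V/def2-TZVP//B3LYP-D3(BJ)/def2-SVP in the gas phase came out 7.7 kcal/mol too low. On the balance between the two sides, the blind forecast of -25.0 kcal/mol for the reaction energy in electronic energy between the separate, relaxed molecules of the two sides at ωB97M-V/def2-TZVP//B3LYP-D3(BJ)/def2-SVP in the gas phase came out 6.8 kcal/mol too high.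

The same saddle point can be quoted in other kinds of energy. Zero-point energy is the vibrational energy that a molecule keeps even in its lowest vibrational state. Once it is included, going from electronic energy to electronic energy with zero-point energy at B3LYP-D3(BJ)/def2-SVP in the gas phase lowers the barrier, counted from the reactant at its lowest located minimum, by 3.9 kcal/mol. For the thermal correction, going from electronic energy to enthalpy at B3LYP-D3(BJ)/def2-SVP in the gas phase lowers the barrier, counted from the reactant at its lowest located minimum, by 3.1 kcal/mol. The harmonic treatment then yields a barrier of 32.4 kcal/mol in free energy (harmonic, 1 atm) above the reactant at its lowest located minimum at ωB97M-V/def2-TZVP//B3LYP-D3(BJ)/def2-SVP in the gas phase. With the low modes handled after Grimme, the result is a barrier of 32.9 kcal/mol in free energy (low modes after Grimme, 1 atm) above the reactant at its lowest located minimum at ωB97M-V/def2-TZVP//B3LYP-D3(BJ)/def2-SVP in the gas phase. At the other standard state the harmonic value is a barrier of 32.4 kcal/mol in free energy (harmonic, 1 M) above the reactant at its lowest located minimum at ωB97M-V/def2-TZVP//B3LYP-D3(BJ)/def2-SVP in the gas phase.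

There remains the starting point of the count. Measured from the end of the path itself, the optimised structures give a barrier of 37.7 kcal/mol in electronic energy above the minimum at the reactant end of the path at ωB97M-V/def2-TZVP//B3LYP-D3(BJ)/def2-SVP in the gas phase.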